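`[BH3-:7][NH3+:4].C[C:8](CCC#N)=[O:9]`

Boron B7 in `[BH3-:7][NH3+:4]` bears three hydrogens, H7 among them, and a formal negative charge. Its neighbour N4 bears three hydrogens, H4 among them, and a formal positive charge, and the molecule as a whole is neutral. In the ketone `C[C:8](CCC#N)=[O:9]` the carbonyl carbon C8 carries a methyl group and a chain of two methylene groups that ends in a cyano group, while the carbonyl oxygen O9 carries no hydrogen and no further substituent. The cyano carbon lies three bonds from C8. The reaction as drawn is `[BH3-:7][NH3+:4].C[C:8](CCC#N)=[O:9]>>[BH2:7][NH2:4].C[C@@H:8](CCC#N)[OH:9]`. As drawn, from left to right, this step is a transfer of two hydrogens from an amine borane to a carbonyl group. The two hydrogens in play stand on neighbouring atoms of the amine borane, and the two atoms that take them up are joined to each other in the ketone. H7 passes from boron to carbon: B7-H7 breaks and H7-C8 forms. H4 passes from nitrogen to oxygen: H4-N4 breaks and H4-O9 forms. C8-O9 drops to a single bond. B7-N4 is drawn as a single line on both sides of the arrow. The methyl group, the two methylene groups and the cyano group keep all their bonds as drawn. New in the alcohol `C[C@H:8]([OH:9])CCC#N` are a hydroxy group and a hydrogen on C8, which now has four different substituents and is drawn with a defined configuration. In `[BH2:7][NH2:4]` neither B7 nor N4 carries a formal charge, and each bears two hydrogens and has three neighbours in place of four. Electronic energies in the gas phase, barriers from the complex of the two partners; both levels on geometries from B3LYP-D3(BJ)/def2-SVP. At B3LYP-D3(BJ)/def2-SVP the saddle point lies 3.8 kcal/mol below the separated molecules and above the complex to which they first bind, 16.9 kcal/mol below them: the barriers here count from that complex. Keep basis-set superposition in mind: with a double-zeta basis, partners that sit close use each other's basis functions, so the complex and the saddle point both come out a few kcal/mol too low relative to the separated molecules. At B3LYP-D3(BJ)/def2-SVP this step's barrier is 13.1 kcal/mol, at ωB97M-V/def2-TZVP 16.9 kcal/mol: a move by +3.8 kcal/mol. For that change the class's median is +3.4 kcal/mol over 155 steps computed alike; eight of ten lie between +2.4 kcal/mol and +4.3 kcal/mol; this step lies inside that span. In eight of ten or more of these steps the class's median, added to the barrier at B3LYP-D3(BJ)/def2-SVP, gave the barrier at ωB97M-V/def2-TZVP to within 1.0 kcal/mol: on a next step of the class computed alike allow for that much. On this step itself 13.1 kcal/mol with the median added gives 16.5 kcal/mol, 0.4 kcal/mol from the 16.9 kcal/mol at ωB97M-V/def2-TZVP: within that allowance; taken as it is, the barrier at B3LYP-D3(BJ)/def2-SVP misses that at ωB97M-V/def2-TZVP by 3.8 kcal/mol; this step is itself among the 155 steps counted.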